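Begin with the groups in `N#C[C:3]1=[CH:7]C[CH:2]=[CH:5]1.C[CH:9]=[O:6]>>C[C@@H:9]1[C@H:2]2C[C@H:7]([C:3](C#N)=[CH:5]2)[O:6]1`: a cyano group sits on C3, a methyl group and a hydrogen sit on C9, and a methylene carbon stands next to both C7 and C2. As drawn, from left to right, this step is a hetero-Diels-Alder reaction of a diene with a heterodienophile. What is the diene here? It is the five-membered ring that carries the cyano group; its double bonds are C3-C7 and C2-C5, joined through the single bond C3-C5. The chain of four carbons runs C7, C3, C5, C2, so you read C7 and C2 as its two ends, and each of them bears one hydrogen. And the heterodienophile? It is the aldehyde, with its double bond C9-O6. Which atom meets which end? C2-C9 forms, and C7-O6 forms. C9-O6 drops to a single bond, C3-C7 drops to a single bond and C2-C5 drops to a single bond, while C5-C3 rises to a double bond. What is new in the product? It is bicyclic: O6 and C9 now bridge C7 and C2 beside the methylene carbon, C9 bears the methyl group and a hydrogen, and C3 bears the cyano group on the new double bond.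

In this class two molecules meet at the saddle point; its barriers here are measured from the separated molecules, at B3LYP-D3(BJ)/def2-SVP, on that level's own geometries and harmonic frequencies, each gas ideal at 1 atm, 298.15 K. A Gibbs free energy of activation adds to the electronic barrier the changes in zero-point energy, thermal enthalpy and, times minus the temperature, entropy. A correction of +15.6 kcal/mol leads from this step's barrier of 18.1 kcal/mol in electronic energy to 33.7 kcal/mol in free energy. +14.2 kcal/mol is the entropy term by itself: where two molecules moved and turned freely, one unit does so at the saddle point, and the rest has become vibration. Four in five of 630 counted steps of the class show a correction from +14.2 kcal/mol to +15.9 kcal/mol, median +15.1 kcal/mol; this step's correction lies inside that range. With only the electronic barrier of a further step in hand: add 15.1 kcal/mol, keep 0.9 kcal/mol as margin; at least four of five counted steps lay inside. The rule's answer for this step is 33.2 kcal/mol, the calculated barrier 33.7 kcal/mol; they part by 0.5 kcal/mol: inside the margin.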